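`CC(C)/[CH:1]=[S+:3]/[O-:4].C/[CH:7]=[CH:2]/C>>CC(C)[C@@H:1]1[S:3][O:4][C@@H:2](C)[C@@H:7]1C`

`CC(C)/[CH:1]=[S+:3]/[O-:4].CS(=O)(=O)/[CH:7]=[CH:2]/C>>CC(C)[C@H:1]1[S:3][O:4][C@H:2](C)[C@H:7]1S(C)(=O)=O`

Taken from left to right as drawn, the one reaction is a 1,3-dipolar cycloaddition of a sulfine (a thiocarbonyl oxide) to an alkene and so is the other.

The single change between the two structures is the group on C7: the methyl member carries a methyl group there, the methylsulfonyl member a methylsulfonyl group. On the left-hand side of each reaction stand two separate molecules. One is the sulfine, in which C1 bears an isopropyl group and a double bond to S3, with a positive formal charge on S3 and a negative one on the terminal oxygen O4. The other is an alkene with a double bond between C7 and C2 and a methyl group on C2. On the right-hand side stands one neutral molecule, a five-membered ring running through C1, S3, O4, C2 and C7 and closing back on C1. The right-hand side has two bonds that the left-hand side lacks: C1-C7 forms, and O4-C2 forms. As drawn, neither reaction loses a bond outright. C1-S3 drops to a single bond, and C7-C2 drops to a single bond. The changed group stands directly on C7, an atom whose bonds change: on the left-hand side at one end of the alkene double bond, on the right-hand side on the ring carbon between C1 and C2.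

Which member has the lower, that is the more negative, reaction energy is said only for differences above 1.0 kcal/mol; the reaction energies compared come from the single level B3LYP-D3(BJ)/def2-SVP, for the gas phase; either member's reaction energy is a difference between the separate, relaxed molecules of the two sides: right-hand side less left-hand side; reactants and products keep the structures optimised at B3LYP-D3(BJ)/def2-SVP, where their harmonic frequencies are computed as well; each free energy is that of ideal gases at 1 atm and 298.15 K; where two molecules become one, the free motion of two is traded for vibration in one, and the entropy so lost puts the reaction energy in free energy above the electronic one. For the reaction energy in electronic energy the calculation returns -43.7 kcal/mol for the methyl member and -49.5 kcal/mol for the methylsulfonyl member; the methylsulfonyl member's reaction energy is the lower of the two, by 5.8 kcal/mol. In free energy the methyl member shows a reaction energy of -24.7 kcal/mol, the methylsulfonyl member one of -29.4 kcal/mol: a difference of 4.7 kcal/mol, and the methylsulfonyl member lies lower. The methylsulfonyl member's reaction energy less the methyl member's equals the energy of an exchange on paper, in which the methylsulfonyl member's reaction runs forwards and the methyl member's backwards. From electronic energy to free energy, +19.0 kcal/mol is the shift of the methyl member's reaction energy and +20.1 kcal/mol that of the methylsulfonyl member's; that takes the difference from -5.8 kcal/mol to -4.7 kcal/mol: a change of 1.1 kcal/mol. Within the class (480 counted pairs from 376 reactions), the median shift of a reaction energy is 18.6 kcal/mol in size, the median change of a difference 0.5 kcal/mol; eight in ten differences change by 1.0 kcal/mol or less; ranking is possible in electronic energy for 374 pairs: in free energy the ranking comes out the same in 337, opposite in none, too close to call in 37; this pair was itself counted. On a further pair from this class, the difference in electronic energy is kept as the estimate in free energy, with 1.0 kcal/mol either way covering eight cases out of ten; in 337 of the 374 ranked pairs the lower member stays the same; the 0.5 kcal/mol of a difference compares with 18.6 kcal/mol for a reaction energy on its own: at least double; agreement between the two settings is counted; the accuracy of the harmonic treatment is a separate matter. Held against that rule, this pair's difference changes by 1.1 kcal/mol, outside the rule's 1.0 kcal/mol; and the methylsulfonyl member keeps the lower reaction energy from electronic energy to free energy.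

How often such an estimate holds was counted on some computed cases of the class; for further cases it may hold less often.

A basis as small as def2-SVP describes oxidised sulfur poorly. On the same geometries the more reliable ωB97M-V/def2-TZVP gives electronic reaction energies of -35.7 kcal/mol for the methyl member and -35.8 kcal/mol for the methylsulfonyl member. By those values the two reaction energies are too close to rank. In free energy, by the same corrections as above, they become -16.7 kcal/mol for the methyl member and -15.7 kcal/mol for the methylsulfonyl member, so there the two reaction energies are too close to rank.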